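Question: which bonds change in the step `C[Si](C)(C)C[CH2:7][C:9]Cl>>C[Si](C)(C)C/[CH:7]=[CH:9]\Cl`, and between which atoms?

In the reactant `C[Si](C)(C)C[CH2:7][C:9]Cl`, C9 carries a chlorine atom and is bonded to C7, and these two bonds are all that C9 has as drawn. Its neighbour C7 bears two hydrogen atoms, H7 among them, and a methylene carbon. That methylene carbon in turn carries a trimethylsilyl group, which places silicon one carbon away from C7, while chlorine stands directly on C9. As drawn, from left to right, this step is a 1,2-shift of hydrogen in a singlet carbene.

C7 and C9 are the two reacting carbon atoms, and H7 is the one atom that changes its partner. The second hydrogen on C7 stays where it is drawn. H7-C7 breaks, and C7-C9, a single bond in the reactant, is the bond whose order changes. The chlorine atom, the methylene carbon and the trimethylsilyl group stay attached as drawn, and silicon keeps its three methyl groups. Neither structure carries a formal charge, and the two are isomers: no atom enters or leaves, and no second molecule takes part in the step as drawn.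

The product `C[Si](C)(C)C/[CH:7]=[CH:9]\Cl` has H7-C9 as its new bond, and C7-C9 rises to a double bond. C7 now bears one hydrogen and the trimethylsilylmethyl group, C9 now bears the former H7 and chlorine, and the chlorine atom and the trimethylsilylmethyl group are drawn cis across the double bond.

Both barriers count from the reactant at its lowest located minimum, at B3LYP-D3(BJ)/def2-SVP in the gas phase, with geometries and harmonic frequencies of that level; in this class one molecule passes through the saddle point. Vibrations keep half a quantum each even at absolute zero: the zero-point energy; its change on the way to the saddle point goes into the barrier. A correction of -1.6 kcal/mol leads from 4.8 kcal/mol in electronic energy to 3.2 kcal/mol with zero-point energy. 117 reactions of the class are counted: their median correction is -2.0 kcal/mol, and four of five run from -2.6 kcal/mol to -1.6 kcal/mol. Taking 2.0 kcal/mol off the electronic barrier of each of these reactions gave the one with zero-point energy to within 0.6 kcal/mol in at least four cases in five: the margin to keep. What the median correction gives here, 2.8 kcal/mol, misses the computed 3.2 kcal/mol by 0.4 kcal/mol: inside the margin.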